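`C1CC1[C:1]([CH:8]=[CH2:7])=[CH2:6].O=C[C:9](Br)=[CH2:2]`

Two new single bonds have to be made: C7-C2 forms and C6-C9 forms. They join the diene `C=CC(=C)C1CC1`, written with labels as `C1CC1[C:1]([CH:8]=[CH2:7])=[CH2:6]`, to the alkene `C=C(Br)C=O`, written with labels as `O=C[C:9](Br)=[CH2:2]`. In the diene, C1 bears a cyclopropyl group and is bonded to both C6 and C8, while C7 and C6 are the two methylene ends. In the alkene, C9 bears a bromine atom and a formyl group, and C2 is its methylene end. The unsubstituted methylene end C7 thus meets C2, and C6, the neighbour of the cyclopropyl-bearing C1, meets the substituted C9. Within the diene, C7-C8 drops to a single bond and C1-C6 drops to a single bond, while C8-C1 rises to a double bond. In the alkene, C2-C9 drops to a single bond. The product is `O=C[C@@:9]1(Br)[CH2:2][CH2:7][CH:8]=[C:1](C2CC2)[CH2:6]1`, a cyclohexene in which C9 has become a stereocentre that carries bromine and the formyl group. At the saddle point the reacting atoms form a ring of six atoms, the diene is s-cis and the approach is endo.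

How high does this saddle point lie above the two reactants, and how much energy is set free on the way to the product? By how much does each answer differ when the energy is evaluated again at other levels? A convention is needed for the energies: the level is B3LYP-D3(BJ)/def2-SVP in the gas phase and the energies are given in electronic energy, unless something else is named; a barrier is counted from the separated molecules. The saddle point and the minima on both sides were optimised at that level, and every other level is a single point on those structures. The optimised structures give a 6.7 kcal/mol barrier in electronic energy above the separated molecules at B3LYP-D3(BJ)/def2-SVP in the gas phase. The ring closure comes with a -50.3 kcal/mol reaction energy in electronic energy between the separate, relaxed molecules of the two sides at B3LYP-D3(BJ)/def2-SVP in the gas phase.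

The levels built on the same functional name are taken next. One of them yields a 17.2 kcal/mol barrier in electronic energy above the separated molecules at B3LYP/def2-SVP//B3LYP-D3(BJ)/def2-SVP in the gas phase, beside a -41.4 kcal/mol reaction energy in electronic energy between the separate, relaxed molecules of the two sides at B3LYP/def2-SVP//B3LYP-D3(BJ)/def2-SVP in the gas phase. Against the level of the geometry, in electronic energy in the gas phase, the change from B3LYP-D3(BJ)/def2-SVP to B3LYP/def2-SVP//B3LYP-D3(BJ)/def2-SVP raises the barrier, counted from the separated molecules, by 10.5 kcal/mol. With another basis set the calculation finds a 6.2 kcal/mol barrier in electronic energy above the separated molecules at B3LYP-D3(BJ)/6-31G(d)//B3LYP-D3(BJ)/def2-SVP in the gas phase, and the product side is described by a -50.4 kcal/mol reaction energy in electronic energy between the separate, relaxed molecules of the two sides at B3LYP-D3(BJ)/6-31G(d)//B3LYP-D3(BJ)/def2-SVP in the gas phase. For this pair, in electronic energy in the gas phase, the change from B3LYP-D3(BJ)/def2-SVP to B3LYP-D3(BJ)/6-31G(d)//B3LYP-D3(BJ)/def2-SVP moves the barrier, counted from the separated molecules, by 0.5 kcal/mol, which counts as about the same.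

Two levels carry a second functional name. The single point at one of them has a 5.2 kcal/mol barrier in electronic energy above the separated molecules at PBE0-D3(BJ)/def2-SVP//B3LYP-D3(BJ)/def2-SVP in the gas phase, with a -60.0 kcal/mol reaction energy in electronic energy between the separate, relaxed molecules of the two sides at PBE0-D3(BJ)/def2-SVP//B3LYP-D3(BJ)/def2-SVP in the gas phase. In electronic energy in the gas phase, the change from B3LYP-D3(BJ)/def2-SVP to PBE0-D3(BJ)/def2-SVP//B3LYP-D3(BJ)/def2-SVP lowers the barrier, counted from the separated molecules, by 1.5 kcal/mol. The other returns an 8.2 kcal/mol barrier in electronic energy above the separated molecules at PBE0-D3(BJ)/def2-TZVP//B3LYP-D3(BJ)/def2-SVP in the gas phase and a -53.4 kcal/mol reaction energy in electronic energy between the separate, relaxed molecules of the two sides at PBE0-D3(BJ)/def2-TZVP//B3LYP-D3(BJ)/def2-SVP in the gas phase. In electronic energy in the gas phase, the change from B3LYP-D3(BJ)/def2-SVP to PBE0-D3(BJ)/def2-TZVP//B3LYP-D3(BJ)/def2-SVP raises the barrier, counted from the separated molecules, by 1.5 kcal/mol.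

One level remains, and it assigns the step a 15.0 kcal/mol barrier in electronic energy above the separated molecules at ωB97X-D/def2-TZVP//B3LYP-D3(BJ)/def2-SVP in the gas phase, along with a -49.2 kcal/mol reaction energy in electronic energy between the separate, relaxed molecules of the two sides at ωB97X-D/def2-TZVP//B3LYP-D3(BJ)/def2-SVP in the gas phase. In electronic energy in the gas phase, the change from B3LYP-D3(BJ)/def2-SVP to ωB97X-D/def2-TZVP//B3LYP-D3(BJ)/def2-SVP raises the barrier, counted from the separated molecules, by 8.3 kcal/mol.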